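`C[Si](C)(C)[C:6]1=[C:10](Cl)[C:5](=[O:4])[C:8](=[O:9])[O:1]1`

All the reacting atoms belong to, or are attached to, a five-membered ring of four carbons and one oxygen. A trimethylsilyl group sits on C6, which is bonded to the ring oxygen O1 and doubly bonded to C10. C10 carries the chlorine. C5 bears the ketone oxygen O4, and its ring neighbour C8 bears the carbonyl oxygen O9 and is bonded to O1. The reaction as drawn is `C[Si](C)(C)[C:6]1=[C:10](Cl)[C:5](=[O:4])[C:8](=[O:9])[O:1]1>>C[Si](C)(C)[C:6]([C:10](Cl)=[C:5]=[O:4])=[O:1].[C-:8]#[O+:9]`. As drawn, from left to right, this step is a loss of carbon monoxide from a furan-2,3-dione to an alpha-oxoketene. Two bonds break, O1-C8 and C8-C5, and C8 leaves with O9 as carbon monoxide. In the fragment that keeps the silyl group, O1-C6 rises to a double bond, C5-C10 rises to a double bond, and C10-C6 drops to a single bond, while in the carbon monoxide C8-O9 rises to a triple bond.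

How high is the saddle point above the reactant, and what does "the barrier" mean when one saddle point can be quoted as several numbers? How far do the kind of energy, the level and the medium move it? Energies are given in electronic energy at ωB97M-V/def2-TZVP//B3LYP-D3(BJ)/def2-SVP in the gas phase, unless something else is named, and a barrier is counted from the reactant at its lowest located minimum. The bare electronic surface has a barrier in electronic energy above the reactant at its lowest located minimum at ωB97M-V/def2-TZVP//B3LYP-D3(BJ)/def2-SVP in the gas phase that comes to 33.9 kcal/mol. Adding the zero-point term brings a barrier in electronic energy with zero-point energy above the reactant at its lowest located minimum at ωB97M-V/def2-TZVP//B3LYP-D3(BJ)/def2-SVP in the gas phase that comes to 30.9 kcal/mol. The enthalpy of activation is the difference in enthalpy between the saddle point and the reactant. For this step the calculation arrives at a barrier in enthalpy above the reactant at its lowest located minimum at ωB97M-V/def2-TZVP//B3LYP-D3(BJ)/def2-SVP in the gas phase that comes to 31.7 kcal/mol. Free energy then gives a barrier in free energy (harmonic, 1 atm) above the reactant at its lowest located minimum at ωB97M-V/def2-TZVP//B3LYP-D3(BJ)/def2-SVP in the gas phase that comes to 29.8 kcal/mol. The treatment of the low modes is the next choice, with a barrier in free energy (low modes after Grimme, 1 atm) above the reactant at its lowest located minimum at ωB97M-V/def2-TZVP//B3LYP-D3(BJ)/def2-SVP in the gas phase that comes to 30.1 kcal/mol. The standard state is the final choice among the kinds of energy. The harmonic treatment has a barrier in free energy (harmonic, 1 M) above the reactant at its lowest located minimum at ωB97M-V/def2-TZVP//B3LYP-D3(BJ)/def2-SVP in the gas phase that comes to 29.8 kcal/mol, and the treatment of low modes has a barrier in free energy (low modes after Grimme, 1 M) above the reactant at its lowest located minimum at ωB97M-V/def2-TZVP//B3LYP-D3(BJ)/def2-SVP in the gas phase that comes to 30.1 kcal/mol.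

The functional and basis set are a separate choice: on the geometries optimised at B3LYP-D3(BJ)/def2-SVP, the saddle point's and those of the minima on both sides, the barrier in electronic energy above the reactant at its lowest located minimum in the gas phase comes to 33.1 kcal/mol at B3LYP-D3(BJ)/def2-SVP, 30.5 kcal/mol at B3LYP-D3(BJ)/def2-TZVP, 36.5 kcal/mol at M06-2X/6-31G(d), 39.0 kcal/mol at ωB97X-D/def2-SVP and 33.9 kcal/mol at ωB97M-V/def2-TZVP. Set against the level of the geometry, in electronic energy in the gas phase, the change from B3LYP-D3(BJ)/def2-SVP to B3LYP-D3(BJ)/def2-TZVP//B3LYP-D3(BJ)/def2-SVP lowers the barrier, counted from the reactant at its lowest located minimum, by 2.6 kcal/mol. In electronic energy in the gas phase, the change from B3LYP-D3(BJ)/def2-SVP to M06-2X/6-31G(d)//B3LYP-D3(BJ)/def2-SVP raises the barrier, counted from the reactant at its lowest located minimum, by 3.4 kcal/mol. In electronic energy in the gas phase, the change from B3LYP-D3(BJ)/def2-SVP to ωB97X-D/def2-SVP//B3LYP-D3(BJ)/def2-SVP raises the barrier, counted from the reactant at its lowest located minimum, by 5.9 kcal/mol.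

Solvent models come at the end of the comparison. Going from the gas phase to a conductor-like polarizable continuum model of toluene at B3LYP-D3(BJ)/def2-SVP, in electronic energy, raises the barrier, counted from the reactant at its lowest located minimum, by 1.9 kcal/mol. Going from the gas phase to the SMD (solvation model based on density) continuum model of toluene at B3LYP-D3(BJ)/def2-SVP, in electronic energy, raises the barrier, counted from the reactant at its lowest located minimum, by 3.1 kcal/mol. Going from the gas phase to a conductor-like polarizable continuum model of acetonitrile at B3LYP-D3(BJ)/def2-SVP, in electronic energy, raises the barrier, counted from the reactant at its lowest located minimum, by 3.4 kcal/mol. Going from the gas phase to the SMD (solvation model based on density) continuum model of acetonitrile at B3LYP-D3(BJ)/def2-SVP, in electronic energy, raises the barrier, counted from the reactant at its lowest located minimum, by 4.9 kcal/mol.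

Where does the step lead? The step has a reaction energy of 20.9 kcal/mol in electronic energy between the minima at the two ends of the path at ωB97M-V/def2-TZVP//B3LYP-D3(BJ)/def2-SVP in the gas phase. It also has a reaction energy of 25.9 kcal/mol in electronic energy between the minima at the two ends of the path at B3LYP-D3(BJ)/def2-SVP in the gas phase.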